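Which of the four cycloaddition paths open to these two molecules has the lowest barrier, and how do their transition states differ?

In the diene `F/[CH:7]=[CH:3]/[CH:4]=[CH2:6]` the fluorine stands on C7, the neighbouring carbon C3 bears only hydrogen, and the other end of the diene, C6, is a bare methylene end. In the aldehyde `COc1ccccc1[CH:5]=[O:8]` the carbonyl carbon C5 bears a benzene ring, with a methoxy group on the ring carbon next to the point of attachment, and O8 is bonded to C5 alone.

Each path forms two bonds and closes a six-membered ring. The ortho paths join C7 to C5 and C6 to O8, as in `F/[CH:7]=[CH:3]/[CH:4]=[CH2:6].COc1ccccc1[CH:5]=[O:8]>>COc1ccccc1[C@@H:5]1[C@@H:7](F)[CH:3]=[CH:4][CH2:6][O:8]1`. The meta paths join C6 to C5 and C7 to O8, as in `F/[CH:7]=[CH:3]/[CH:4]=[CH2:6].COc1ccccc1[CH:5]=[O:8]>>COc1ccccc1[C@@H:5]1[CH2:6][CH:4]=[CH:3][C@H:7](F)[O:8]1`. Each connection goes by two names, endo and exo, and the four paths lead to different products: the exo ortho path to `COc1ccccc1[C@H:5]1[O:8][CH2:6][CH:4]=[CH:3][C@@H:7]1F`, the endo meta path to `COc1ccccc1[C@@H:5]1[CH2:6][CH:4]=[CH:3][C@H:7](F)[O:8]1`, the endo ortho path to `COc1ccccc1[C@H:5]1[O:8][CH2:6][CH:4]=[CH:3][C@H:7]1F` and the exo meta path to `COc1ccccc1[C@H:5]1[CH2:6][CH:4]=[CH:3][C@H:7](F)[O:8]1`. On each path C3-C4 rises to a double bond, and C7-C3, C4-C6 and C5-O8 each drop to a single bond. At every transition state the reacting atoms form a ring of six atoms.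

The forecaster reasoned that the fluorine on C7 would push electron density toward C6. It thought that C6 would then be the carbon best suited to attack C5. It argued that O8 closing onto C7 would give a carbon stabilised by its two heteroatoms. It reasoned that in the ortho paths C5 would have to close onto the least nucleophilic terminus. The forecaster expected that both meta paths would lie below both ortho paths. The forecaster expected that the aryl ring of the endo meta path would have attractive contact with the diene, and that this path would have the lowest barrier, with exo meta next. The forecaster reasoned that exo ortho would keep the aryl group and the fluorine apart, and that endo ortho would bring them onto the same face of the forming C7-C5 bond and have the highest barrier of all.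

Unless something else is named, barriers are counted from the separated molecules and given in electronic energy, in the gas phase, at ωB97M-V/def2-TZVP//B3LYP-D3(BJ)/def2-SVP. The blind forecast that the barriers would rise in the order the endo meta path, the exo meta path, the exo ortho path and the endo ortho path does not hold: in rising order of the barrier in electronic energy above the separated molecules at ωB97M-V/def2-TZVP//B3LYP-D3(BJ)/def2-SVP in the gas phase: the endo meta path, 20.8 kcal/mol; the exo meta path, 23.1 kcal/mol; the endo ortho path, 26.5 kcal/mol; the exo ortho path, 28.6 kcal/mol.

Within the meta connection, the barrier in electronic energy above the separated molecules at ωB97M-V/def2-TZVP//B3LYP-D3(BJ)/def2-SVP in the gas phase of the exo meta path lies 2.3 kcal/mol above that of the endo meta path. In the calculation, the endo meta path is favoured over the exo meta path, of the paths computed.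

Next come the transition states. The charges are IAO charges and the bond orders are of Wiberg's kind, in the IAO basis, at B3LYP-D3(BJ)/def2-SVP. The transition state is central in all four paths. On average the two forming bonds stand at 44% of their change in bond order at the transition state of the exo ortho path, and the two bonds show a synchronicity of 0.95 at the transition state of the exo ortho path. At the transition state of the exo ortho path, C6-O8 and C7-C5 are about equally far along. On average the two forming bonds stand at 41% of their change in bond order at the transition state of the endo meta path, and the optimised structure has a synchronicity of 0.92 at the transition state of the endo meta path. On average the two forming bonds stand at 45% of their change in bond order at the transition state of the endo ortho path, with a synchronicity of 0.96 at the transition state of the endo ortho path. C6-O8 and C7-C5 are about equally far along at the transition state of the endo ortho path. On average the two forming bonds stand at 40% of their change in bond order at the transition state of the exo meta path, and the same pair of bonds gives a synchronicity of 0.95 at the transition state of the exo meta path. C6-C5 and C7-O8 are about equally far along at the transition state of the exo meta path.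

The charges on the two ends of the diene come next. The calculation assigns 0.13 e on C7 at the transition state of the exo ortho path and -0.12 e on C6. The two ends bear -0.30 e on C6 at the transition state of the endo meta path and 0.30 e on C7. They carry 0.13 e on C7 at the transition state of the endo ortho path and -0.12 e on C6. The last pair of charges is -0.31 e on C6 at the transition state of the exo meta path and 0.31 e on C7.

Turning to the products, the calculation has the four paths in rising order of the reaction energy in electronic energy between the separate, relaxed molecules of the two sides at ωB97M-V/def2-TZVP//B3LYP-D3(BJ)/def2-SVP in the gas phase: the exo meta path, -34.2 kcal/mol; the endo meta path, -29.8 kcal/mol; the endo ortho path, -24.9 kcal/mol, and the exo ortho path, -24.1 kcal/mol, about the same.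

Does the reaction energy go along with the barrier here?

Among the four paths, in four of the five pairs that differ in both, the lower barrier in electronic energy above the separated molecules at ωB97M-V/def2-TZVP//B3LYP-D3(BJ)/def2-SVP in the gas phase goes with the lower reaction energy between the separate, relaxed molecules of the two sides, in the other one with the higher; in one further pair the barrier differs though the reaction energy does not.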